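`FC(F)(F)[C:8]([CH:9]=[CH2:7])=[CH2:6].CN(C)C(=O)[CH:1]=[CH2:3]>>CN(C)C(=O)[C@H:1]1[CH2:7][CH:9]=[C:8](C(F)(F)F)[CH2:6][CH2:3]1`

`FC(F)(F)[C:8]([CH:9]=[CH2:7])=[CH2:6].O=[N+]([O-])[CH:1]=[CH2:3]>>O=[N+]([O-])[C@@H:1]1[CH2:7][CH:9]=[C:8](C(F)(F)F)[CH2:6][CH2:3]1`

Read from left to right, both reactions drawn here are of one class: each is a Diels-Alder reaction.

Both the dimethylcarbamoyl member and the nitro member start from the same diene: a chain of four carbons, C6, C8, C9 and C7, with double bonds C8-C6 and C7-C9 linked by the single bond C9-C8, and a trifluoromethyl group on C8. The other molecule in each case is a two-carbon alkene, C1-C3, whose C3 end is a bare methylene and whose C1 carries one hydrogen and one group. The bond changes are the same in both. C7-C1 forms and C6-C3 forms, and no bond breaks outright. C7-C9, C8-C6 and C1-C3 each drop to a single bond, and C9-C8 rises to a double bond. The one change between the members is the group on C1. In the dimethylcarbamoyl member C1 carries a carbonyl carbon with its oxygen and a nitrogen bearing two methyl groups. In the nitro member C1 carries a nitrogen with two oxygens, drawn with a positive charge on nitrogen and a negative charge on one oxygen. Either way the group stands directly on C1, an atom that gains a bond. Each product is a six-membered ring of C1, C7, C9, C8, C6 and C3, with the double bond at C9-C8, the trifluoromethyl group on C8 and the varied group on C1.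

The zero of both barriers is the separated molecules; every barrier below is computed at B3LYP-D3(BJ)/def2-SVP in the gas phase; each structure is optimised at B3LYP-D3(BJ)/def2-SVP, and the harmonic frequencies are computed on it at the same level; two barriers that lie 1.0 kcal/mol or less apart count as too close to call; for the free energies every molecule counts as an ideal gas at 1 atm and 298.15 K; at the saddle point the two molecules move as one: of two molecules' translation and rotation only one molecule's is left, and the free energy counts that loss where the electronic energy does not. The members are compared by their endo transition states, and the exo ones are left out.

In electronic energy the calculation gives 7.6 kcal/mol for the dimethylcarbamoyl member and 7.3 kcal/mol for the nitro member: the two lie 0.3 kcal/mol apart, too close to call.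

The barriers in free energy are 23.1 kcal/mol for the dimethylcarbamoyl member and 22.0 kcal/mol for the nitro member; between the two lies a gap of 1.1 kcal/mol, the nitro member being the lower.

Going from electronic energy to free energy, the barrier of the dimethylcarbamoyl member moves by +15.5 kcal/mol, that of the nitro member by +14.7 kcal/mol; the nitro member's barrier less the dimethylcarbamoyl member's makes a gap of -0.3 kcal/mol before the change and of -1.1 kcal/mol after, a move of 0.8 kcal/mol.

Among 3,505 counted pairs that 3,749 reactions of the class form, the median size of a barrier's move is 15.0 kcal/mol, that of a gap's move 0.3 kcal/mol; 0.7 kcal/mol or less is the move of eight gaps in ten; 2,051 of the pairs have a gap that is called in electronic energy: in free energy the order is kept in 1,832 of these, turned round in 1 and too close to call in 218; this pair is one of those counted.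

Where a further pair of the class comes in, the gap in free energy is estimated as the gap in electronic energy, plus or minus 0.7 kcal/mol in eight cases of ten; the barriers themselves move at least twice as far: 15.0 kcal/mol in the median against 0.3 kcal/mol; these numbers leave aside how near the harmonic treatment comes to the truth.

The gap of this pair moves by 0.8 kcal/mol, which lies beyond the 0.7 kcal/mol that covers eight cases of ten; in electronic energy the two are too close to call; in free energy the nitro member has the lower barrier.

How often such an estimate holds was counted on some computed cases of the class; for further cases it may hold less often.

Outside that comparison, on the same geometries, the more reliable ωB97M-V/def2-TZVP gives electronic barriers of 14.8 kcal/mol for the dimethylcarbamoyl member and 14.7 kcal/mol for the nitro member.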